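The groups at the reacting atoms can be read straight off the drawing of `CCC[C:9]1([N+:4](C)(C)[O-:7])CC[CH2:8]1`. C9 is a ring carbon of a cyclobutane. It carries a propyl chain and an amine oxide group, attached through N4, with two methyl groups on N4, a formal plus charge on N4 and a formal minus charge on O7. Next to C9 in the ring stands C8, a methylene carbon, and H8 is one of its two hydrogens. The reaction as drawn is `CCC[C:9]1([N+:4](C)(C)[O-:7])CC[CH2:8]1>>CCC[C:9]1=[CH:8]CC1.C[N:4](C)[OH:7]`. As drawn, from left to right, this step is a Cope elimination. One molecule goes in and two come out. O7 takes H8 from C8: the H8-O7 bond forms and the H8-C8 bond breaks. The C9-N4 bond also breaks, and C8-C9 rises to a double bond. The hydrocarbon product is `CCC[C:9]1=[CH:8]CC1`, a cyclobutene with the propyl chain on C9 and one hydrogen on C8. The other product is `C[N:4](C)[OH:7]`, a hydroxylamine with a neutral N4 and with the former H8 on O7.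

The class here is one where one molecule passes through the saddle point; the barriers stand above the reactant at its lowest located minimum, and B3LYP-D3(BJ)/def2-SVP, gas phase, supplied energies, geometries and harmonic frequencies. At absolute zero the vibrations still hold energy, the zero-point energy; its change up to the saddle point corrects the electronic barrier. This step's barrier is 22.4 kcal/mol in electronic energy and 17.8 kcal/mol with zero-point energy: a correction of -4.6 kcal/mol. Counted over 86 of the class's steps, the correction has a median of -4.3 kcal/mol; the middle four fifths reach from -4.8 kcal/mol to -3.6 kcal/mol; the step told here lies inside that range. A margin of 0.7 kcal/mol around the electronic barrier less 4.3 kcal/mol took in at least four in five of these steps: keep it for a further step. Here: 22.4 kcal/mol less 4.3 kcal/mol leaves 18.1 kcal/mol, against 17.8 kcal/mol computed: 0.3 kcal/mol apart, inside the margin. This step's electronic barrier is better taken from ωB97M-V/def2-TZVP, which on the same geometries gives 32.4 kcal/mol.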